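In `C[C:6]1=[CH:1][CH2:9][S:4](=O)(=O)[CH2:7][CH:5]=[C:3]1c1ncco1>>C/[C:6]([CH:1]=[CH2:9])=[C:3](\c1ncco1)[CH:5]=[CH2:7].O=[S:4]=O`, the sulfone sulfur S4 carries two oxygens and sits between two methylene carbons, C9 and C7. C9 is joined to C1 and C7 to C5, and C1 and C5 each bear one hydrogen. C1 is double-bonded to C6, which bears a methyl group. C5 is double-bonded to C3, which bears an oxazole ring through the ring carbon lying between its nitrogen and its oxygen. The oxazole is a five-membered ring with one oxygen, one nitrogen and three carbons. A single bond between C6 and C3 closes the large ring.

As drawn, from left to right, this step is a cheletropic loss of sulfur dioxide from a 2,7-dihydrothiepine 1,1-dioxide to a hexa-1,3,5-triene whose middle double bond is cis along the chain.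

In the triene that forms, the chain runs cis through the middle double bond, so the two other groups on that bond, one of them a methyl group, stand cis to each other; whether the bond is labelled E or Z depends only on the priority ranks of its groups.

The left side is one neutral molecule, a seven-membered ring of six carbons and one sulfur. The right side is two neutral molecules: an open chain of six carbons, running C9, C1, C6, C3, C5, C7, and sulfur dioxide, which is S4 with its two oxygens. On the chain, the methyl group stands on C6 and the oxazole ring on C3, the two middle carbons. C9 and C7 are the two ends of the chain. C9-S4 breaks, and C7-S4 breaks as well. No pair of atoms is bonded on the right that was unbonded on the left. The new feature on the product side is the placing of the double bonds: C9-C1 rises to a double bond, C1-C6 drops to a single bond, C6-C3 rises to a double bond, C3-C5 drops to a single bond, and C5-C7 rises to a double bond.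

A reaction energy is the difference between the separate, relaxed molecules of the two sides; the energies are electronic, in the gas phase; both levels are run on one set of geometries, from B3LYP-D3(BJ)/def2-SVP.

This step's reaction energy reads 10.5 kcal/mol at B3LYP/def2-SVP and 18.9 kcal/mol at B3LYP-D3(BJ)/def2-SVP: a shift of +8.4 kcal/mol.

Within the class, over 137 counted steps, shifts run from +8.4 kcal/mol to +9.9 kcal/mol in eight cases of ten, with a median of +8.9 kcal/mol; this step, one of those counted, lies at the lower end of that span.

As to a further step of the class, add 8.9 kcal/mol to the value at B3LYP/def2-SVP, and the result estimates that step's reaction energy at B3LYP-D3(BJ)/def2-SVP, usually to within 1.0 kcal/mol (how far that span reaches from its median); the margin tells how well the one level can stand in for the other in this class, not how accurate either is.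

Worked on this step, 10.5 kcal/mol plus 8.9 kcal/mol makes 19.4 kcal/mol, where B3LYP-D3(BJ)/def2-SVP gives 18.9 kcal/mol; the two values lie 0.5 kcal/mol apart, inside the margin.

How often such an estimate holds was counted on some computed cases of the class; for further cases it may hold less often.

On the same geometries the more reliable ωB97M-V/def2-TZVP gives this step a reaction energy of +26.4 kcal/mol.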